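For the cycloaddition `CC(=O)[C:5]#[N+:9][O-:6].C/[CH:2]=[CH:1]\C#N>>CC(=O)[C:5]1=[N:9][O:6][C@H:2](C)[C@@H:1]1C#N`, how high is the barrier, and how far does that barrier differ from one set of surroundings to the next?

The ring of atoms in which the bonds change is the ring of five atoms at the saddle point: C5, N9 and O6 from the nitrile oxide `CC(=O)[C:5]#[N+:9][O-:6]`, and C1 and C2 from the alkene `C/[CH:2]=[CH:1]\C#N`. In the nitrile oxide, C5 carries the acetyl group and is triply bonded to N9, which bears the formal positive charge; N9 is singly bonded to O6, which bears the formal negative charge. In the alkene, C1 and C2 are joined by a double bond; C1 carries the cyano group, C2 carries a methyl group, and the drawing places these two groups cis across that double bond. Reading the labels, C5 is joined to C1 in the product and O6 to C2, so the carbon with the acetyl group ends up bonded to the carbon with the cyano group, and the oxygen ends up bonded to the carbon with the methyl group. C5-C1 forms and O6-C2 forms, each as a single bond. C5-N9 drops to a double bond and C1-C2 drops to a single bond. N9-O6 is drawn as a single bond on both sides, and the formal charges on N9 and O6 are gone in the product. The product `CC(=O)[C:5]1=[N:9][O:6][C@H:2](C)[C@@H:1]1C#N` is an isoxazoline, a ring of five atoms in the order O6, N9, C5, C1, C2, with C5 bearing the acetyl group, C1 the cyano group and C2 the methyl group. C1 and C2 are stereocentres as drawn. No atom is lost and no hydrogen moves: each atom of the two reactants is found again in this product. The structures leave open the height of the saddle point, and the calculation supplies it.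

Energies are electronic, at B3LYP-D3(BJ)/def2-SVP; the barrier is counted from the complex of the two partners; each number in a solvent rests on single points at the gas-phase geometries and is set against the gas phase; 0.5 kcal/mol or less counts as about the same. The cycloaddition has a barrier of 17.8 kcal/mol in the gas phase. The conductor-like model lowers the barrier by 1.7 kcal/mol in acetonitrile and lowers it by 0.8 kcal/mol in toluene. SMD lowers the barrier by 1.4 kcal/mol in acetonitrile and raises it by 0.2 kcal/mol in toluene: the second counts as about the same as in the gas phase. Between the conductor-like model and SMD the barrier differs most for toluene: by 1.0 kcal/mol, SMD's being the higher. The charges are IAO charges. The labelled atoms are, as drawn, the carbon C5, the nitrogen N9 and the oxygen O6 of the nitrile oxide and the alkene carbons C1 and C2; at them C5-C1 and O6-C2 form, C5-N9 drops to a double bond and C1-C2 drops to a single bond. The labelled atoms bear 0.21 e less charge, whatever its sign, at the transition state than at the reactant end of the path. Of every 100 steps computed alike whose labelled atoms bear over 0.10 e less charge, signs aside, at the transition state, acetonitrile in the conductor-like model lowers the barrier in 31, leaves it about the same in 38 and raises it in 31: this step is one of the 31 with the lower barrier; in SMD acetonitrile lowers this step's barrier.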